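Which bonds change when these two ketenes combine, and what barrier does the calculation give for that step?

Start with what stands on the atoms that react. In `CC[CH:7]=[C:5]=O`, C7 carries an ethyl group and one hydrogen and is double-bonded to C5, the central carbon of this ketene, which also holds a doubly bonded oxygen. In `CCC(C)=[C:2]=[O:3]`, C2 is the central carbon and O3 is its oxygen. The carbon next to C2 carries an ethyl group and a methyl group and has no hydrogen. The whole step, as drawn, is `CC[CH:7]=[C:5]=O.CCC(C)=[C:2]=[O:3]>>CC/C(C)=[C:2]1\[C@@H:7](CC)[C:5](=O)[O:3]1`.

The step drawn here, read from left to right, is a [2+2] cycloaddition of two ketenes to a 4-alkylidene beta-lactone (the diketene type).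

Two bonds form, and each joins one ketene to the other. C7-C2 is a new bond from the hydrogen-bearing end of `CC[CH:7]=[C:5]=O` to the central carbon of its partner. The other new bond is C5-O3, from the central carbon of `CC[CH:7]=[C:5]=O` to the oxygen of its partner. C7-C5 drops to a single bond, and C2-O3 drops to a single bond. The oxygen on C5 keeps its double bond to C5 on both sides of the arrow.

New in the product is a four-membered ring of C2, C7, C5 and O3, with two ring atoms from each ketene. C7 is now a ring stereocentre bearing the ethyl group and the hydrogen, O3 bridges C5 and C2, and C2 bears an exocyclic double bond to the carbon with the ethyl and methyl groups.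

Electronic energies in the gas phase, barriers from the separated molecules; both levels on geometries from B3LYP-D3(BJ)/def2-SVP. This step's barrier is 16.9 kcal/mol at B3LYP-D3(BJ)/def2-SVP and 20.0 kcal/mol at B3LYP-D3(BJ)/def2-TZVP: it moves by +3.1 kcal/mol. The 266 steps of its class computed alike show +2.5 kcal/mol in the median for that change, eight of ten between +1.2 kcal/mol and +3.4 kcal/mol: this step lies inside that span. Add the class's median to a barrier at B3LYP-D3(BJ)/def2-SVP: in eight of ten or more of these steps the sum lay within 1.3 kcal/mol of the barrier at B3LYP-D3(BJ)/def2-TZVP; on a next step of the class allow for as much. For this step the sum is 19.4 kcal/mol and the barrier at B3LYP-D3(BJ)/def2-TZVP 20.0 kcal/mol: 0.6 kcal/mol apart, within the allowance.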